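I start at the reactant end, with every bond still as drawn. Two partners lie side by side. One is the thiolate `CC(C)(C)[S-:1]`. Its sulfur, S1, carries the negative charge and hangs on a carbon that bears three methyl groups. The other partner is `C[CH2:5][Cl:7]`. Here C5 is a methylene carbon. It holds a methyl group on one side and Cl7 on the other.

Now I look at the product end: `CC(C)(C)[S:1][CH2:5]C` and `[Cl-:7]`. I compare the two ends atom by atom. S1-C5 forms. C5-Cl7 breaks. Nothing else in the drawing changes. The methyl groups stay where they are, and the formal charge passes from sulfur to chlorine. The whole event is `CC(C)(C)[S-:1].C[CH2:5][Cl:7]>>CC(C)(C)[S:1][CH2:5]C.[Cl-:7]`.

So I have two bonds to watch, both at the same carbon. That gives me my questions. Does the path run through one stage or through several? Where on the path does the transition state lie? How high is it? What do the two bonds look like on the way up, and what do they look like near the end?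

I need conventions before any number enters. For the energies, what follows is electronic energy at B3LYP-D3(BJ)/ma-def2-SVP (no p functions on hydrogen) in a conductor-like polarizable continuum model of acetonitrile wherever nothing else is named, with each barrier counted from the complex of the two partners; the geometries were optimised in that medium too. For the bonds, the bond orders are of Wiberg's kind, in the IAO basis.

I take the shape of the path as my opening question. The calculation gives a plain answer: the path has a single stage. I commit to that and move on.

Next I go onto the climb and look at C5. How close has the sulfur come there, and how much of the bond to chlorine is left? The calculation finds that at 25% of the stretch of the path in which the bonds change the electronic energy at B3LYP-D3(BJ)/ma-def2-SVP (no p functions on hydrogen) in a conductor-like polarizable continuum model of acetonitrile is 9.3 kcal/mol above the complex of the two partners, with S1-C5 at 2.85 Å (bond order 0.20), C5-Cl7 at 2.14 Å (0.66).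

Now I want the top. Where is it? According to the calculation, the transition state comes at 35% of the stretch of the path in which the bonds change. And judged by how far the bond changes have come, the transition state is early.

How high is the top? The calculation gives a 10.4 kcal/mol barrier in electronic energy above the complex of the two partners at B3LYP-D3(BJ)/ma-def2-SVP (no p functions on hydrogen) in a conductor-like polarizable continuum model of acetonitrile. A second treatment on the same geometries gives a 16.1 kcal/mol barrier in electronic energy above the complex of the two partners at ωB97M-V/def2-TZVP//B3LYP-D3(BJ)/ma-def2-SVP (no p functions on hydrogen) in a conductor-like polarizable continuum model of acetonitrile.

I still want a marker for each bond on its own. For the new bond the calculation finds that S1-C5 is half changed at 48% of the stretch of the path in which the bonds change. For the old bond it finds that C5-Cl7 is half changed at 38% of that stretch.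

One place remains, the product end of the stretch. There I look at C5 again. What is the distance to sulfur now, what is the distance to the departing chloride, and where does the energy stand? The calculation finds that at 97% of the stretch of the path in which the bonds change the electronic energy at B3LYP-D3(BJ)/ma-def2-SVP (no p functions on hydrogen) in a conductor-like polarizable continuum model of acetonitrile is -16.3 kcal/mol above the complex of the two partners, with S1-C5 at 2.09 Å (bond order 0.92), C5-Cl7 at 2.90 Å (0.04).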